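I begin with what the forecaster had: the structures, the bonds that change, the level, the medium and the question. It had no number from the calculation. I look at the same drawing.

`c1cc2c(ccc(S(=O)(=O)c3c(C#N)[c:7](N)[cH:2][cH:4]c3)c2)cc1.[CH3:9]>>c1c(S(C2=C[CH:4][C@H:2]([CH3:9])[C:7](N)=C2C#N)(=O)=O)cc2ccccc2c1`

The step is an addition of a small carbon radical to a carbon of a six-membered aromatic ring.

I read the substrate. C2 is a ring carbon with a hydrogen on it. Its neighbour C7 bears the amino group. The ring also carries a cyano group and a sulfonyl group, and the sulfonyl group links it to a naphthalene unit. C9 is the carbon of the methyl radical. One bond forms, C2-C9.

Now I retell the reasoning. The forecaster reasoned that the unpaired electron would spread over C4, C7 and the sulfonyl-bearing carbon. It thought the amino and sulfonyl groups would each help the spin on their carbons. The forecaster judged the methyl radical to be mildly nucleophilic. It expected a ring depleted by the cyano and sulfonyl groups to accept the radical somewhat more easily than plain benzene. The amino group would push the other way, and the forecaster assumed that its effect on the spin would offset this. The forecaster compared methyl addition to benzene and expected this ring to lower that barrier. It thought dispersion attraction to the large aryl sulfone in the gas phase might help slightly.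

The forecaster then turned to the geometry. It reasoned that the step would be exothermic. It expected an early transition state with a long forming bond. The forecaster inferred that the lowered barrier would stretch that bond marginally.

Now I turn to the calculation. Both geometries and energies are those of OrbMol v2, a neural network potential. One convention applies throughout: the measure is gas-phase electronic energy, from the separate molecules.

I take the height of the step. The computation finds a 5.6 kcal/mol barrier. The blind forecast of 6.5 kcal/mol for the barrier lies 0.9 kcal/mol over the calculated value. A single initial conformer underlies the barrier.

Next I compare the two sides. This step has a -24.1 kcal/mol reaction energy between the separate, relaxed molecules of the two sides.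

I move to the geometry, beginning in the ring. C2 has two ring bonds, and both are drawn single in the product. For the bond to C4, I get C2-C4 measuring 1.38 Å at the reactant end of the path, C2-C4 measuring 1.40 Å at the transition state and C2-C4 measuring 1.50 Å at the end of the path. The bond to C7 gives C7-C2 measuring 1.40 Å at the path's reactant end, C7-C2 measuring 1.42 Å at the transition state and C7-C2 measuring 1.50 Å at the end of the path.

One bond remains, the new one. I fix its final length with C2-C9 measuring 1.54 Å at the end of the path. At the transition state I find C2-C9 at 2.25 Å at the saddle. The guess of 2.31 Å for C2-C9 is 0.06 Å longer than the calculated value. The potential mimics ωB97M-V with def2-TZVPD. To agree with DFT on like steps, the energy of the separated reactants was raised by four tenths of a kcal/mol.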